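How far along its path does the saddle point of the step `Cl[C:4](=[CH2:7])[CH:3]=[O:1].C1C[CH:8]=[CH:2]1>>Cl[C:4]1=[CH:3][O:1][C@@H:8]2CC[C@@H:2]2[CH2:7]1` lie, and where does that place it among the steps of its class?

The bonds change in a ring of six atoms at the saddle point: O1, C3, C4, C7, C2 and C8, in that order around the ring, with the pair C8 and O1 closing it.

The step drawn here, read from left to right, is a hetero-Diels-Alder reaction of a heterodiene with an alkene.

The heterodiene is `[CH2:7]=[C:4](Cl)[CH:3]=[O:1]`, an aldehyde whose reacting chain runs O1, C3, C4, C7. O1 is the carbonyl oxygen, C3 is the carbonyl carbon, C4 is the central carbon and C7 is the methylene end. The alkene is `[CH:8]1=[CH:2]CC1`, cyclobutene, a ring of four carbons whose double bond lies between C2 and C8.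

Two bonds form. C7-C2 forms between the methylene end of the heterodiene and one alkene carbon, and O1-C8 forms between the carbonyl oxygen and the second alkene carbon. Of the three double bonds drawn in the two partners, each turns into a single bond: C7-C4 drops to a single bond, C3-O1 drops to a single bond, and C2-C8 drops to a single bond. C4-C3 rises to a double bond, and this is the one double bond drawn in the product.

As for what the reacting atoms bear, chlorine sits on C4, next to C7, and stays there throughout. C3 carries one hydrogen and C7 carries two. O1 carries no substituent. C2 and C8 each carry one hydrogen and one methylene group of the ring of four carbons, and these two methylene groups are bonded to each other.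

The product is `Cl[C:4]1=[CH:3][O:1][C@@H:8]2CC[C@@H:2]2[CH2:7]1`. Its ring of six atoms holds O1 and five carbons, and it shares the C2-C8 single bond with the ring of four carbons. O1 now stands between C3 and C8, and chlorine stands on the double bond. The shape of the transition state is endo.

A bond's progress is the share made of its change in Wiberg bond order from end to end of the path; the energies, electronic, in the gas phase, at B3LYP-D3(BJ)/def2-SVP, count from the complex of the two partners.

17.1 kcal/mol up to the saddle point, -32.1 kcal/mol from end to end of the path.

The saddle point has C7-C2 at 2.00 Å (bond order 0.48) and O1-C8 at 2.30 Å (bond order 0.23).

There the two forming bonds have come 36% of their way on the mean; in its class, 165 steps computed alike, the median is 35% and eight of ten lie between 28% and 42%: this step lies inside that span.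

Of these steps the half with a reaction energy of -29.0 kcal/mol or under has its saddle points at a median of 30%, the other half at 39%: in this class the bonds have come less far at the saddle points of the more downhill steps; this step is of the more downhill half.

Beside two other classes computed alike, from the most downhill on, each with its median reaction energy and the median of how far the bonds have come at its saddle points: 1,461 steps of the kind a 1,3-dipolar cycloaddition of a nitrile oxide to an alkene: -34.6 kcal/mol, 26%; this step's own class, 165 steps: -29.0 kcal/mol, 35%; 54 steps of the kind an ester pyrolysis (syn elimination of an acid from a carboxylic or carbonic ester): +9.6 kcal/mol, 53%.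

In 63 of every 100 steps of this step's class the bond that stands in C7-C2's place is further along at the saddle point than the one in O1-C8's, in 0 the other way round; in 37 the two are level or no call can be made; in this step C7-C2 is the further along.

Eight of ten or more of the steps of this step's class keep within 7 points of its median; allow for as much on a next step of the class; less far the more downhill that next step is. At the more reliable ωB97M-V/def2-TZVP the median reaction energy for the 1,3-dipolar cycloaddition of a nitrile oxide to an alkene would be about -45 kcal/mol in place of -34.6 kcal/mol.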